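Exam question: describe the course of the reaction `FC(F)(F)OC[C@@:6]1([Cl:3])[N:5]=[N:8]1>>FC(F)(F)OC[C:6][Cl:3].[N:5]#[N:8]` from its reactant end to its product end.

Answer: the reacting carbon is C6. On the left of the arrow it carries the chlorine atom Cl3 and a methylene group, and the methylene group stands between C6 and the oxygen atom of a trifluoromethoxy group. The drawn molecule holds a three-membered ring of C6, N5 and N8, with a double bond between the two nitrogen atoms. That gives C6 four neighbours: Cl3, N5, N8 and the methylene carbon. On the right of the arrow C6 has two neighbours, Cl3 and the methylene carbon, and the two nitrogen atoms stand apart as `N#N`. The ring around C6 is undone in the drawing; the chain from the methylene carbon to the three fluorine atoms is the same on both sides.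

As drawn, from left to right, this step is a loss of dinitrogen from a diazirine to a carbene.

Two bonds break, C6-N5 and C6-N8. N5-N8 is drawn as a double bond in `FC(F)(F)OCC1(Cl)N=N1` and as a triple bond in `N#N`.

For the numbers along the path, barriers are counted from the minimum at the reactant end of the path; unless something else is named they are given in electronic energy, in the gas phase, at B3LYP-D3(BJ)/def2-SVP. The bond orders are of Wiberg's kind, in the IAO basis. The path runs in one stage. Three things remain open: where the transition state lies, how high the barrier stands and what progress the bond changes have made at the transition state.

At C6, N5 and N8, 1% into the stretch of the path in which the bonds change, the electronic energy at B3LYP-D3(BJ)/def2-SVP in the gas phase stands at 11.3 kcal/mol above the minimum at the reactant end of the path; C6-N5 is 1.59 Å long (bond order 0.88), C6-N8 is 1.50 Å long (0.94).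

Where does the transition state lie? The transition state comes at 37% of the stretch of the path in which the bonds change.

How high is the barrier to it? The calculation finds a barrier of 31.6 kcal/mol in electronic energy above the minimum at the reactant end of the path at B3LYP-D3(BJ)/def2-SVP in the gas phase. Beside it stands a barrier of 31.5 kcal/mol in electronic energy above the minimum at the reactant end of the path at ωB97M-V/def2-TZVP//B3LYP-D3(BJ)/def2-SVP in the gas phase.

What progress have the bond changes made there? Judged by how far the bond changes have come at the transition state, 43% on average (under 40% early, over 60% late), the transition state is central; the per cent of the stretch says where it lies on the way, which is another measure.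

The bonds to look at are C6-N5 and C6-N8. 100% into the stretch of the path in which the bonds change, the electronic energy at B3LYP-D3(BJ)/def2-SVP in the gas phase stands at 15.2 kcal/mol above the minimum at the reactant end of the path; C6-N5 is 2.77 Å long (bond order 0.04), C6-N8 is 2.53 Å long (0.06). At 100% of that stretch the path is not yet at its end: the energy there lies 6.7 kcal/mol above the minimum at the product end of the path. The step has a reaction energy of 8.5 kcal/mol in electronic energy between the minima at the two ends of the path at B3LYP-D3(BJ)/def2-SVP in the gas phase.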